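`C[C:2]1=[CH:7][CH2:10][C:6](c2ccc(C(F)(F)F)cc2)=[CH:11][CH2:9]1`

One bond has to be made, H10-H9, and two have to be broken, H10-C10 and C9-H9, in the reaction `C[C:2]1=[CH:7][CH2:10][C:6](c2ccc(C(F)(F)F)cc2)=[CH:11][CH2:9]1>>C[c:2]1[cH:7][cH:10][c:6](-c2ccc(C(F)(F)F)cc2)[cH:11][cH:9]1.[H][H]`.

The step drawn here, read from left to right, is a loss of dihydrogen from a cyclohexa-1,4-diene to an arene.

The reactant is a six-membered carbon ring with two double bonds, C7-C2 and C11-C6, and these are separated on each side by a methylene carbon. C10 is one of the methylene carbons: it carries H10 and one further hydrogen, and it is bonded to C7 and C6. C9 is the other: it carries H9 and one further hydrogen, and it is bonded to C2 and C11. The two reacting carbons, C10 and C9, stand opposite each other across the ring. Each reacting carbon has one substituted neighbour. C2, next to C9, bears a methyl group, and C6, next to C10, bears a phenyl ring with a trifluoromethyl group para to the bond that joins the two rings. C7 and C11, the remaining neighbours, each carry one hydrogen. H10 and H9 come from opposite ends of the ring and are bonded to each other in the dihydrogen product. New in the other product is the arene ring: all six ring bonds are now drawn as arene bonds, and C10 and C9 each bear a single hydrogen.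

Counted from the reactant at its lowest located minimum: electronic energies, gas phase, geometries from B3LYP-D3(BJ)/def2-SVP throughout.

At B3LYP-D3(BJ)/def2-SVP this step's barrier is 46.3 kcal/mol, at B3LYP-D3(BJ)/def2-TZVP 46.7 kcal/mol: a move by +0.4 kcal/mol.

Over 100 steps of the class, computed alike, that change has a median of +0.4 kcal/mol; its middle eight tenths run from +0.2 kcal/mol to +0.6 kcal/mol: this step lies inside that span.

The barrier at B3LYP-D3(BJ)/def2-TZVP of a next step computed alike is estimated by its barrier at B3LYP-D3(BJ)/def2-SVP with the class's median added, give or take 0.2 kcal/mol: the sum lay that near in eight of ten or more of the steps counted.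

Left as it stands, this step's 46.3 kcal/mol at B3LYP-D3(BJ)/def2-SVP lies 0.4 kcal/mol from its barrier at B3LYP-D3(BJ)/def2-TZVP; adding the median gives 46.7 kcal/mol and leaves 0.0 kcal/mol: within the allowance.

The 100 steps counted include this step.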